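What could the forecaster see? Two drawn structures, the list of bonds that change, the chair shape of the path, and the question. It saw no energy, no length, no bond order. I start where it started.

The reactant is `CC(C)(C)/[CH:6]=[CH:7]\[CH2:4][O:9][CH:1]=[CH2:3]`. The product is `CC(C)(C)[C@H:6]([CH2:3][CH:1]=[O:9])[CH:7]=[CH2:4]`. I read the labels. O9 joins the methylene C4 to the vinyl carbon C1. C1 is doubly bonded to C3. C4 is joined to C7, and C7 is doubly bonded to C6. C6 carries the tert-butyl group, and the alkene is drawn cis. In the product C3 is attached to C6 and O9 is the oxygen of an aldehyde on C1. So C3-C6 forms. O9-C4 breaks. C1-O9 rises to a double bond, and so does C4-C7. C3-C1 drops to a single bond, and C7-C6 does likewise. The reacting atoms form a ring of six atoms, and its shape is a chair.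

Now the forecaster's reasoning. The forecaster reasoned that no charged species takes part, so the barrier should be the ordinary one for a neutral, thermally allowed shift around six atoms. It reasoned that the tert-butyl group on C6 would have to take the pseudoaxial place in a chair, since the alkene is cis. That should add something to the barrier, the forecaster thought. It also expected the carbon with the large group to stay away from its partner, so that the new carbon-carbon contact would be somewhat longer than otherwise. The forecaster thought the carbonyl developing at C1 would make the carbon-oxygen bond comparatively easy to loosen, so that this bond should already be stretched at the saddle point. Making and breaking were expected to have come comparably far, with neither far advanced. On those grounds the forecaster judged the saddle point to lie in the middle of the coordinate.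

I go to the geometry. I take the new bond to begin with. The optimised saddle point has C3-C6 at 2.42 Å at the transition state, and the path ends with C3-C6 at 1.55 Å at the product end of the path. The blind forecast of 2.36 Å for C3-C6 at the transition state came out 0.06 Å too short, which counts as a hit.

Then the bond to oxygen. It starts as O9-C4 at 1.43 Å at the reactant end of the path, and the saddle point has O9-C4 at 1.94 Å at the transition state. For this distance, the forecast of 1.90 Å for O9-C4 came out 0.04 Å too short, which counts as a hit.

Is this a true saddle point? The frequency analysis yields a single imaginary frequency of 403i cm-1. In that motion, of the stretching of the two forming and breaking bonds in the imaginary mode, O9-C4 makes up 56%.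

How far has each bond come? I need a definition: by bond order is meant the Wiberg bond order in the IAO basis, by charge the IAO charge, at B3LYP-D3(BJ)/def2-SVP. On this scale, C3-C6 has covered 30% of the way to its product bond order at the transition state. By the same count, O9-C4 has covered 56% of the way to its product bond order. So on this measure breaking is ahead of making, and the two are less evenly advanced than the forecaster expected. I commit to one figure for both: on average the two forming and breaking bonds stand at 43% of their change in bond order. Where does that place the saddle point? The blind forecast that the transition state would be central holds: the saddle point is central.

The four bonds that only change order come next. On the oxygen side I find C1-O9 with a bond order of 1.40 at the transition state and C3-C1 with a bond order of 1.53. On the allyl side I find C4-C7 with a bond order of 1.41 and C7-C6 with a bond order of 1.50.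

The energies are left. A convention before any of them: what follows is enthalpy at ωB97M-V/def2-TZVP on geometries from B3LYP-D3(BJ)/def2-SVP in the gas phase wherever nothing else is named, with each barrier counted from the reactant at its lowest located minimum. I take the whole reaction before the climb. The two sides are separated by a -18.6 kcal/mol reaction energy in enthalpy between the separate, relaxed molecules of the two sides at ωB97M-V/def2-TZVP//B3LYP-D3(BJ)/def2-SVP in the gas phase. Does a solvent model move the climb? In the calculation, going from the gas phase to the SMD (solvation model based on density) continuum model of toluene at B3LYP-D3(BJ)/def2-SVP, in electronic energy, moves the barrier, counted from the reactant at its lowest located minimum, by 0.4 kcal/mol, which counts as about the same. Then the height itself. The geometry level alone gives a barrier of 27.8 kcal/mol in enthalpy above the reactant at its lowest located minimum at B3LYP-D3(BJ)/def2-SVP in the gas phase. A second functional yields a barrier of 34.3 kcal/mol in enthalpy above the reactant at its lowest located minimum at M06-2X/def2-TZVP//B3LYP-D3(BJ)/def2-SVP in the gas phase. The value I keep is a barrier of 33.5 kcal/mol in enthalpy above the reactant at its lowest located minimum at ωB97M-V/def2-TZVP//B3LYP-D3(BJ)/def2-SVP in the gas phase. Against that figure, the blind forecast of 31.5 kcal/mol for the barrier in enthalpy above the reactant at its lowest located minimum at ωB97M-V/def2-TZVP//B3LYP-D3(BJ)/def2-SVP in the gas phase came out 2.0 kcal/mol too low, which counts as a hit.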